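`C[Si](C)(C)[C:6]1=[CH:1][CH:8]=[CH:3][CH2:9][S:4]1`

A trimethylsilyl group sits on C6, the ring carbon on one side of sulfur, and a plain methylene carbon, C9, sits on the other side of S4: `C[Si](C)(C)[C:6]1=[CH:1][CH:8]=[CH:3][CH2:9][S:4]1>>C[Si](C)(C)[C:6](/[CH:1]=[CH:8]\[CH:3]=[CH2:9])=[S:4]`. The step drawn here, read from left to right, is a six-electron ring opening of a 2H-thiopyran, in which the bond from sulfur to the saturated ring carbon breaks, to an open-chain thiocarbonyl compound with a cis middle double bond. The six members of the ring in the reactant are S4, C6, C1, C8, C3 and C9. C6 holds the silicon and no hydrogen, C1, C8 and C3 hold one hydrogen each, and C9 holds two. C1-C6 and C3-C8 are the double bonds of the ring, and each drops to a single bond. S4-C9 breaks. S4-C6 rises to a double bond, and sulfur now stands at the end of the molecule as the thiocarbonyl sulfur on C6, beside the silicon. C8-C1 rises to a double bond in the middle of the new chain. C9-C3 rises to a double bond, and C9 becomes a methylene end with nothing on it but its two hydrogens. Gas phase, electronic energies, barriers from the reactant at its lowest located minimum; the geometries come from B3LYP-D3(BJ)/def2-SVP. 31.9 kcal/mol at M06-2X/def2-TZVP, 32.9 kcal/mol at ωB97M-V/def2-TZVP: this step's barrier moves by +1.0 kcal/mol between the two. The moves of 290 steps computed alike in its class have the median +1.2 kcal/mol; between +0.8 kcal/mol and +1.4 kcal/mol fall eight of ten moves: this step lies inside that span. The barrier at ωB97M-V/def2-TZVP of a next step computed alike is estimated by its barrier at M06-2X/def2-TZVP with the class's median added, give or take 0.4 kcal/mol: no fewer than eight of ten counted steps lay within the allowance. With nothing added this step's barriers at M06-2X/def2-TZVP and at ωB97M-V/def2-TZVP lie 1.0 kcal/mol apart; counting the median in, the sum is 33.1 kcal/mol, the distance 0.2 kcal/mol: within the allowance. This step belongs to the 290 steps counted.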